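`FC(F)(F)[C:9]([CH:4]=[C:7]=[O:3])=[O:2].C[C:8](CC(F)(F)F)=[O:1]>>C[C@:8]1(CC(F)(F)F)[O:2][C:9](C(F)(F)F)=[CH:4][C:7](=[O:3])[O:1]1`

`C[C:9](=[O:2])[CH:4]=[C:7]=[O:3].C[C:8](CC(F)(F)F)=[O:1]>>C[C:9]1=[CH:4][C:7](=[O:3])[O:1][C@:8](C)(CC(F)(F)F)[O:2]1`

The two reactions drawn here belong to one class: read from left to right, each is a [4+2] cycloaddition of an alpha-oxoketene with a carbonyl compound to a 1,3-dioxin-4-one.

What stays the same in the trifluoromethyl member and the methyl member is the ketone and the way the atoms join. The ketone has its carbonyl group at C8 and O1, and C8 carries a methyl group and a methylene group capped by the ketone's own trifluoromethyl group. The other partner in each member is an alpha-oxoketene: the ketene unit of O3, C7 and C4 is joined at C4 to a further carbonyl group, made up of C9 and O2.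

Two bonds form, O2-C8 and C7-O1. No bond breaks outright. C8-O1, O2-C9 and C4-C7 each drop to a single bond, and C9-C4 rises to a double bond.

The one group that is changed sits on C9: a trifluoromethyl group in the trifluoromethyl member, a methyl group in the methyl member. C9 forms no new bond to the ketone, but it is bonded directly to O2, which forms the new bond to C8.

Each product is a six-membered ring with two ring oxygens. Going round it, the atoms are C8, O2, C9, C4, C7 and O1. C7 keeps O3 as a ring carbonyl group, C8 now carries two ring oxygens along with its methyl group and its chain, and C9 keeps the changed group on the ring double bond to C4.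

The zero of both barriers is the separated molecules; gaps of 1.0 kcal/mol or less are left uncalled; the energies at both levels rest on the geometries optimised at B3LYP-D3(BJ)/def2-SVP; all barriers here are electronic energies in the gas phase.

At M06-2X/def2-TZVP the calculation gives 3.5 kcal/mol for the trifluoromethyl member and 5.0 kcal/mol for the methyl member; the gap is 1.5 kcal/mol, and the lower barrier is the trifluoromethyl member's.

The barriers at ωB97M-V/def2-TZVP are 2.0 kcal/mol for the trifluoromethyl member and 3.2 kcal/mol for the methyl member; the trifluoromethyl member's is the lower by 1.2 kcal/mol.

The barriers move by -1.5 kcal/mol for the trifluoromethyl member and by -1.8 kcal/mol for the methyl member between M06-2X/def2-TZVP and ωB97M-V/def2-TZVP; the gap between the two, counted as the methyl member's barrier less the trifluoromethyl member's, changes from +1.5 kcal/mol to +1.2 kcal/mol, by 0.3 kcal/mol.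

With 628 pairs of 377 reactions of this class counted, the same change of level moves a barrier by 1.3 kcal/mol in the median and a pair's gap by 0.3 kcal/mol, sizes without sign; eight of ten gaps move by 0.6 kcal/mol or less; where the gap is called at M06-2X/def2-TZVP, in 302 pairs, the order holds at ωB97M-V/def2-TZVP in 245, turns in none and is too close to call in 57; this pair is one of those counted.

If a further pair of this class is in question, what the gap is at M06-2X/def2-TZVP serves as the estimate at ωB97M-V/def2-TZVP, and 0.6 kcal/mol is what eight of ten keep within; the barriers themselves move at least twice as far: 1.3 kcal/mol in the median against 0.3 kcal/mol; these numbers are on the change of level alone, not on how true either level is.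

Here the gap moves by 0.3 kcal/mol and so lies within the 0.6 kcal/mol that eight of ten keep; the order of the two holds, with the trifluoromethyl member the lower at M06-2X/def2-TZVP as at ωB97M-V/def2-TZVP.

How often such an estimate holds was counted on some computed cases of the class; for further cases it may hold less often.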